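How far does the barrier of the step `[H]/N=[CH:6]\C.C/[CH:2]=[C:7](\N)[CH3:9]>>[H]/N=[C:6](\C)[CH:2](C)[C:7](N)=[CH2:9].[H][H]` differ from level to level of theory when the structures stay as optimised?

Two bonds have to be made, C2-C6 and H9-H6, and two have to be broken, C6-H6 and C9-H9. C7-C2 drops to a single bond and C9-C7 rises to a double bond. On the drawn structures, C6 is the carbon of the carbon-nitrogen double bond and carries H6 and a methyl group. C2 carries a methyl group, C7 carries the amino group, and C9 is the methyl carbon on C7, with H9 among its hydrogens. In one product C2 is joined to C6, and the other product is dihydrogen, made of H6 and H9. At the saddle point, the reacting atoms C6, H6, H9, C9, C7 and C2 form a ring of six atoms. That saddle point and the minima on both sides were optimised at B3LYP-D3(BJ)/def2-SVP, and every other level named here is a single point on those geometries.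

What does going from this level to B3LYP/def2-SVP do to the barrier? What does going to M06-2X/def2-TZVP do to it? How high is the barrier at each of the three levels, and what do the reaction energies come to?

Throughout, barriers are counted from the separated molecules; unless something else is named they are given in electronic energy, in the gas phase, at B3LYP-D3(BJ)/def2-SVP. The shifts come ahead of the barriers themselves. For the first single point, going from B3LYP-D3(BJ)/def2-SVP to B3LYP/def2-SVP//B3LYP-D3(BJ)/def2-SVP, in electronic energy in the gas phase, raises the barrier, counted from the separated molecules, by 8.4 kcal/mol. For the second single point, going from B3LYP-D3(BJ)/def2-SVP to M06-2X/def2-TZVP//B3LYP-D3(BJ)/def2-SVP, in electronic energy in the gas phase, raises the barrier, counted from the separated molecules, by 9.7 kcal/mol.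

With both shifts stated, the barriers can stand in a row. In the calculation, with the saddle point and the minima on both sides kept as optimised at B3LYP-D3(BJ)/def2-SVP, the barrier in electronic energy above the separated molecules in the gas phase comes to 56.4 kcal/mol at B3LYP-D3(BJ)/def2-SVP, 64.8 kcal/mol at B3LYP/def2-SVP and 66.0 kcal/mol at M06-2X/def2-TZVP.

The last question concerns the energy between the two sides of the step. The optimised minima give a reaction energy of 5.7 kcal/mol in electronic energy between the separate, relaxed molecules of the two sides at B3LYP-D3(BJ)/def2-SVP in the gas phase. The first single point on those minima yields a reaction energy of 11.0 kcal/mol in electronic energy between the separate, relaxed molecules of the two sides at B3LYP/def2-SVP//B3LYP-D3(BJ)/def2-SVP in the gas phase. The second single point yields a reaction energy of 7.1 kcal/mol in electronic energy between the separate, relaxed molecules of the two sides at M06-2X/def2-TZVP//B3LYP-D3(BJ)/def2-SVP in the gas phase.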